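The bonds to be made and broken are read by their atom labels from `C/[CH:7]=[CH:9]/[CH2:4][SiH2:6]C1CCCC1>>C[C@H:7]([CH:9]=[CH2:4])[SiH2:6]C1CCCC1`. The step drawn here, read from left to right, is a 1,3-silyl shift of an allylsilane. The bond to be made is Si6-C7, and the bond to be broken is Si6-C4. Both belong to one silicon atom, Si6, which bears two hydrogens and a cyclopentyl group on each side of the reaction arrow. The cyclopentyl group is a saturated ring of five carbon atoms, joined to silicon through one ring carbon, and none of its bonds changes. Reactant and product are isomers, and both are drawn neutral. In the reactant, C4 is a methylene carbon bonded to Si6 and C9. C9 bears one hydrogen and is joined to C7 by a double bond. C7 bears one hydrogen and a methyl group, whose carbon carries no label. The double bond is drawn trans, with the methyl group and C4 on opposite sides. Si6 is thus bonded to one end of the three-carbon unit C4, C9, C7, and C7 stands at the other end. As Si6-C4 breaks and Si6-C7 forms, C9-C7 drops to a single bond and C4-C9 rises to a double bond. New in the product is a vinyl group, with C4 as its methylene end and C9 bearing one hydrogen. C7 now bears Si6, the methyl group, C9 and one hydrogen, four different substituents, and it is drawn as a stereocentre of one defined configuration. Counted from the reactant at its lowest located minimum: electronic energies, gas phase, geometries from B3LYP-D3(BJ)/def2-SVP throughout. This step's barrier is 50.8 kcal/mol at B3LYP/def2-SVP and 49.6 kcal/mol at B3LYP-D3(BJ)/def2-SVP: it moves by -1.2 kcal/mol. For that change the class's median is -1.6 kcal/mol over 138 steps computed alike; eight of ten lie between -2.6 kcal/mol and -0.4 kcal/mol; this step lies inside that span. The barrier at B3LYP/def2-SVP with the class's median added came within 1.2 kcal/mol of the barrier at B3LYP-D3(BJ)/def2-SVP in eight of ten or more of these steps: allow for as much on a next step of the class. For this step too the sum came within the allowance: 49.2 kcal/mol, 0.4 kcal/mol from its barrier at B3LYP-D3(BJ)/def2-SVP; taken as it is, the barrier at B3LYP/def2-SVP misses that at B3LYP-D3(BJ)/def2-SVP by 1.2 kcal/mol; this step is itself among the 138 steps counted.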